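The bonds to be made and broken stand in the drawn reaction `CCOC(=O)[C:3](=[CH2:4])[CH2:6][O:7][C:5](OC)=[S:9]>>CCOC(=O)[C:3]([CH2:4][S:9][C:5](OC)=[O:7])=[CH2:6]`: S9-C4 forms and O7-C6 breaks. As drawn, from left to right, this step is a [3,3] rearrangement of an O-allylic thiono compound to the S-allylic thiolo compound, drawn as one step. The reactant, `[CH2:4]=[C:3]([CH2:6][O:7][C:5](=[S:9])OC)C(=O)OCC`, has a central carbon, C3, that carries an ethyl ester group and two methylene carbons: C4, joined to C3 by a double bond, and C6, joined to C3 by a single bond. C6 bears O7, and O7 is singly bonded to C5, the carbon of a thiocarbonyl group. Beside O7, C5 holds a methoxy group and, by a double bond, S9. Counted along the chain from S9 to C4, the atoms S9, C5, O7, C6, C3 and C4 make six, and the new bond S9-C4 joins the two ends of that chain. In the product, `[CH2:6]=[C:3]([CH2:4][S:9][C:5](=[O:7])OC)C(=O)OCC`, S9 links C4 to C5, and O7 is the carbonyl oxygen on C5. C3-C4 drops to a single bond and C6-C3 rises to a double bond, and C6 is the methylene end of the product's alkene. S9-C5 drops to a single bond and C5-O7 rises to a double bond. One set of geometries, optimised at B3LYP-D3(BJ)/def2-SVP, serves both levels; reaction energies are differences between the reactant and the product, each at its lowest located minimum; electronic energies in the gas phase are used throughout. The reaction energy of this step is -14.9 kcal/mol at M06-2X/def2-TZVP, -16.7 kcal/mol at ωB97M-V/def2-TZVP; that is a shift of -1.8 kcal/mol. Over 344 counted steps of this class, the median shift is -1.4 kcal/mol and eight of ten fall between -1.8 kcal/mol and -1.1 kcal/mol; this step is among those counted and lies at the lower end of that span. For a further step of this class, the reaction energy at ωB97M-V/def2-TZVP is estimated as the one at M06-2X/def2-TZVP less 1.4 kcal/mol, give or take 0.4 kcal/mol (how far that span reaches from its median); it is the shift's spread that the margin measures: how near either level comes to the true value is another matter. On this step: -14.9 kcal/mol less 1.4 kcal/mol gives -16.3 kcal/mol; the value computed at ωB97M-V/def2-TZVP is -16.7 kcal/mol, a gap of 0.4 kcal/mol, inside the margin.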